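In the reaction `Fc1c(F)c(F)c([N:9]=[N+:7]=[N-:2])c(F)c1F.CO[CH:5]=[CH2:1]>>CO[C@H:5]1[N:9](c2c(F)c(F)c(F)c(F)c2F)[N:7]=[N:2][CH2:1]1`, the azide nitrogen N9 carries a benzene ring with five fluorine atoms, N7 is the central nitrogen of the chain, and N2 is its bare terminal atom. On the alkene, C5 carries a methoxy group and one hydrogen, while C1 is a methylene end. As drawn, from left to right, this step is a 1,3-dipolar cycloaddition of an azide to an alkene. Two bonds form, N9-C5 and N2-C1, so the aryl group stays on N9, the methoxy group stays on C5, and the product holds a five-membered ring of N9, N7, N2, C1 and C5. C5-C1 drops to a single bond, and N9-N7 drops to a single bond. At the saddle point, the reacting atoms form a ring of five atoms.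

The saddle point and the minima on both sides were optimised at B3LYP-D3(BJ)/def2-SVP in the gas phase, and every other level named below is a single point on those geometries. How high does the saddle point lie above the two separated molecules? How far does that number differ from one level to the next? And what becomes of the reaction energy on the same structures? Unless something else is named, an energy here is an electronic energy at B3LYP-D3(BJ)/def2-SVP in the gas phase and a barrier is counted from the separated molecules.

Consider the shifts before the values. The first of the other levels keeps the functional of the geometry's own level and replaces its basis set. Set against B3LYP-D3(BJ)/def2-SVP, B3LYP-D3(BJ)/6-31G(d)//B3LYP-D3(BJ)/def2-SVP lowers the barrier, counted from the separated molecules, by 2.0 kcal/mol; both barriers are in electronic energy in the gas phase. The second keeps the basis set of the geometry's own level and replaces the functional. Set against B3LYP-D3(BJ)/def2-SVP, PBE0-D3(BJ)/def2-SVP//B3LYP-D3(BJ)/def2-SVP moves the barrier, counted from the separated molecules, by 0.5 kcal/mol: the two values count as about the same; both barriers are in electronic energy in the gas phase. The third replaces both functional and basis set. Set against B3LYP-D3(BJ)/def2-SVP, ωB97X-D/def2-TZVP//B3LYP-D3(BJ)/def2-SVP raises the barrier, counted from the separated molecules, by 8.7 kcal/mol; both barriers are in electronic energy in the gas phase.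

Now the barriers themselves, in the same sequence. The reference for all three shifts is a barrier of 9.7 kcal/mol above the separated molecules, in electronic energy at B3LYP-D3(BJ)/def2-SVP in the gas phase. The replaced basis set brings a barrier of 7.7 kcal/mol above the separated molecules, in electronic energy at B3LYP-D3(BJ)/6-31G(d)//B3LYP-D3(BJ)/def2-SVP in the gas phase. The replaced functional brings a barrier of 10.2 kcal/mol above the separated molecules, in electronic energy at PBE0-D3(BJ)/def2-SVP//B3LYP-D3(BJ)/def2-SVP in the gas phase. The third level brings a barrier of 18.4 kcal/mol above the separated molecules, in electronic energy at ωB97X-D/def2-TZVP//B3LYP-D3(BJ)/def2-SVP in the gas phase.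

The product `CO[C@@H]1CN=NN1c1c(F)c(F)c(F)c(F)c1F` closes the path, and its energy is taken against the two reactants. The reference here is a reaction energy that comes to -28.4 kcal/mol between the separate, relaxed molecules of the two sides, in electronic energy at B3LYP-D3(BJ)/def2-SVP in the gas phase. With the replaced basis set, the calculation has a reaction energy that comes to -31.4 kcal/mol between the separate, relaxed molecules of the two sides, in electronic energy at B3LYP-D3(BJ)/6-31G(d)//B3LYP-D3(BJ)/def2-SVP in the gas phase. With the replaced functional, it has a reaction energy that comes to -35.7 kcal/mol between the separate, relaxed molecules of the two sides, in electronic energy at PBE0-D3(BJ)/def2-SVP//B3LYP-D3(BJ)/def2-SVP in the gas phase. The third level closes the series with a reaction energy that comes to -28.4 kcal/mol between the separate, relaxed molecules of the two sides, in electronic energy at ωB97X-D/def2-TZVP//B3LYP-D3(BJ)/def2-SVP in the gas phase.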